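A ketone carbonyl and a carbon bearing an amino group, with two chain carbons between them, are the reacting sites of this step: `C[C:4](C(O)C[CH:6](C)N)=[O:8]>>C[C:4]1([OH:8])C(O)C[C:6]1(C)N`. The steps of its class are taken from two public data sets and computed anew: those in which the same pattern of bonds between the same elements forms, breaks and changes in order.

What does each reacting atom carry in the open-chain reactant? C4 is the carbonyl carbon, double-bonded to O8. It also bears a methyl group and is joined to the carbon that carries the hydroxyl group. C6 bears a methyl group, an amino group and the hydrogen H6, and its fourth bond goes to a methylene carbon. That methylene carbon is bonded to the hydroxyl-bearing carbon, so the chain between C4 and C6 is complete.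

Which bonds change? Two bonds form and one breaks. The hydrogen H6 passes from carbon to oxygen: C6-H6 breaks and O8-H6 forms. C6-C4 forms, a new carbon-carbon bond that joins the two reacting carbons directly. C4-O8 drops to a single bond.

What do the reacting atoms make up at the saddle point? There C4, O8, H6 and C6 form a ring of four atoms.

What is new in the product? A four-membered ring of carbons is new, closed by C6-C4, with the hydroxyl-bearing carbon and the methylene carbon as its other two members. C4 now bears a methyl group and a hydroxyl group made of O8 and the former H6. C6 now bears no hydrogen, only its methyl and amino groups beside its two ring bonds.

Counted from the minimum at the reactant end of the path: electronic energies, gas phase, geometries from B3LYP-D3(BJ)/def2-SVP throughout. This step's barrier reads 85.8 kcal/mol at B3LYP/def2-SVP and 84.3 kcal/mol at B3LYP-D3(BJ)/def2-SVP, a move by -1.5 kcal/mol. In its class, 95 steps computed alike, the same change comes to -0.5 kcal/mol in the median and to between -1.4 kcal/mol and 0.0 kcal/mol in eight of ten: this step lies under the lower end of that span. Between B3LYP/def2-SVP and B3LYP-D3(BJ)/def2-SVP the class's median move is small, -0.5 kcal/mol: on a next step of this class computed alike it is the allowance that counts: 0.9 kcal/mol around the barrier at B3LYP/def2-SVP with the median added, as in eight of ten or more of these steps. For this step the sum did not come within the allowance: 85.3 kcal/mol, 1.0 kcal/mol from its barrier at B3LYP-D3(BJ)/def2-SVP; with nothing added the two barriers lie 1.5 kcal/mol apart; this step is one of the 95 steps counted.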